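The first thought on seeing these structures went to the methoxy group: `CO[C:1](=[CH2:9])[O:3][CH2:6][C:2](c1cccnc1)=[CH2:7]>>CO[C:1]([CH2:9][CH2:7][C:2](c1cccnc1)=[CH2:6])=[O:3]`. The step drawn here, read from left to right, is a Claisen-type [3,3]-sigmatropic rearrangement of an allyl vinyl or allyl aryl ether, sulfide or amine.

That group sits on C1, which also carries O3 and a double bond to the methylene end C9. O3 runs on through C6 to C2, and C2 bears the pyridine ring and a double bond to the methylene end C7. O3-C6 breaks and C9-C7 forms, so a new carbon-carbon bond joins the two ends of the chain. C1-O3 rises to a double bond and C9-C1 drops to a single bond, which leaves an ester group on C1. On the other side, C6-C2 rises to a double bond and C2-C7 drops to a single bond, which leaves C6 as the new methylene end. The six atoms C9, C1, O3, C6, C2 and C7 form the ring at the transition state. The shape in question is the boat: they lie roughly as in the boat form of cyclohexane, not as in its chair form.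

The forecaster reasoned that the methoxy group was a donor on the carbon that becomes the carbonyl carbon. It reasoned that such a donor should make O3-C6 more willing to stretch, and that the barrier should come out below that of a bare allyl vinyl ether. The forecaster judged that O3-C6 should be stretched at the transition state while C9-C7 should stay long. The forecaster assumed that the pyridine ring on C2 would change the barrier only slightly. The forecaster reasoned that a boat should cost energy against a chair through eclipsing and poorer overlap across the ring, so it expected a barrier above what it would have guessed for a chair. The forecaster also expected a definite length for C9-C7 and another for O3-C6. The forecaster concluded that the transition state would be central, with the two changing bonds roughly balanced.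

A chemist planning this step wants the height of the climb. Unless something else is named, an energy here is an electronic energy at ωB97M-V/def2-TZVP on geometries from B3LYP-D3(BJ)/def2-SVP in the gas phase, and a barrier is counted from the minimum at the reactant end of the path. Does the medium change the climb? Going from the gas phase to the SMD (solvation model based on density) continuum model of toluene at B3LYP-D3(BJ)/def2-SVP, in electronic energy, moves the barrier, counted from the reactant at its lowest located minimum, by 0.4 kcal/mol, which counts as about the same. Going from the gas phase to the SMD (solvation model based on density) continuum model of acetonitrile at B3LYP-D3(BJ)/def2-SVP, in electronic energy, moves the barrier, counted from the reactant at its lowest located minimum, by 0.3 kcal/mol, which counts as about the same. Next comes the choice of method. On the geometries optimised at B3LYP-D3(BJ)/def2-SVP, the saddle point's and those of the minima on both sides, the barrier in electronic energy above the minimum at the reactant end of the path in the gas phase comes to 20.6 kcal/mol at B3LYP-D3(BJ)/def2-SVP, 21.1 kcal/mol at B3LYP/6-31G(d), 19.0 kcal/mol at B3LYP-D3(BJ)/6-31G(d), 24.8 kcal/mol at ωB97X-D/6-311+G(d,p) and 25.6 kcal/mol at ωB97M-V/def2-TZVP. The blind forecast of 29.0 kcal/mol for the barrier in electronic energy above the minimum at the reactant end of the path at ωB97M-V/def2-TZVP//B3LYP-D3(BJ)/def2-SVP in the gas phase lies 3.4 kcal/mol over the calculated value.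

Beyond the top, the step closes with a reaction energy in electronic energy between the minima at the two ends of the path at ωB97M-V/def2-TZVP//B3LYP-D3(BJ)/def2-SVP in the gas phase that comes to -35.9 kcal/mol. Between the two ends, the path runs in one stage.

Now the saddle point itself, starting with the new carbon-carbon bond. The product has C9-C7 at 1.54 Å at the product end of the path, and the optimised saddle point has C9-C7 at 2.48 Å at the transition state. The forecast of 2.35 Å for C9-C7 is 0.13 Å shorter than the calculated value and counts as a hit.

Then the carbon-oxygen bond on its way out. The path opens with O3-C6 at 1.42 Å at the reactant end of the path, and the saddle point has O3-C6 at 1.83 Å at the transition state. The forecast of 2.02 Å for O3-C6 is 0.19 Å longer than the calculated value.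

Lengths alone leave the rest of the ring out of view, and bond orders bring it in. Charges are IAO charges and bond orders are Wiberg bond orders in the IAO basis, at B3LYP-D3(BJ)/def2-SVP. For the two bonds that are drawn as forming and breaking, the calculation has a bond order of 0.26 for C9-C7 at the transition state and a bond order of 0.50 for O3-C6. The C9-C1-O3 unit carries a bond order of 1.48 for C9-C1 and a bond order of 1.31 for C1-O3. The C6-C2-C7 unit carries a bond order of 1.27 for C6-C2 and a bond order of 1.55 for C2-C7.

The charges at the two ends of the C9-C1-O3 unit are worth a look as well. O3 goes from -0.35 e on O3 at the reactant end of the path to -0.43 e on O3 at the transition state. C9 goes from -0.46 e on C9 at the reactant end of the path to -0.38 e on C9 at the transition state.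

How far has each bond come at the top? C9-C7 has made 26% of its change in bond order, and O3-C6 has made 47% of its change in bond order. At the transition state, O3-C6 is further along than C9-C7. The two bonds are less evenly balanced than the forecaster expected. The two forming and breaking bonds have made 37% of their change in bond order on average at the transition state. The calculation also has a synchronicity of 0.72 at the transition state. The blind forecast that the transition state would be central does not hold: the transition state is early.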